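Notes on the pyrone step, for later. Start from the drawing: `CO[c:1]1[cH:8][cH:7]c(=O)o[cH:9]1.c1csc([C:3]#[CH:5])c1>>CO[C:1]1=[CH:8][C@H:7]2C(=O)O[C@@H:9]1[C:3](c1cccs1)=[CH:5]2`.

The pyrone is a six-membered ring, and its methoxy group sits on C1. C9 is bonded to C1 on one side and to the ring oxygen on the other. C7 is bonded to C8 and to the carbonyl carbon of the ring. On the alkyne, C5 carries a hydrogen, and C3 carries the thiophene ring, attached through the ring carbon next to sulfur. So the methoxy group stands next to C9, and the thiophene ring stands on the atom headed for C9.

As drawn, from left to right, this step is a Diels-Alder reaction of a 2-pyrone with an alkyne.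

Two bonds form, C7-C5 and C9-C3. In the drawn pyrone, C7-C8 and C1-C9 are double bonds; each drops to a single bond, and C8-C1 rises to a double bond. C5-C3 goes from triple to double. The carbonyl carbon and the ring oxygen stay in the product, as a bridge between C7 and C9.

Open questions. How high is the saddle point of this step? What becomes of that number when the geometries stay put and only the level of the energy changes? And what does a continuum solvent do to it?

One saddle point can carry several correct numbers, and the convention has to be pinned down. For these notes, energies are given in electronic energy at ωB97M-V/def2-TZVP//B3LYP-D3(BJ)/def2-SVP in the gas phase, unless something else is named, and a barrier is counted from the separated molecules. On this footing the step has a barrier of 22.5 kcal/mol in electronic energy above the separated molecules at ωB97M-V/def2-TZVP//B3LYP-D3(BJ)/def2-SVP in the gas phase.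

Now the same structures, other levels. With the saddle point and the minima on both sides kept as optimised at B3LYP-D3(BJ)/def2-SVP, the barrier in electronic energy above the separated molecules in the gas phase comes to 17.6 kcal/mol at B3LYP-D3(BJ)/def2-SVP, 27.5 kcal/mol at B3LYP/6-31G(d), 20.1 kcal/mol at M06-2X/6-31G(d), 25.5 kcal/mol at ωB97X-D/def2-TZVP and 22.5 kcal/mol at ωB97M-V/def2-TZVP.

Then the shifts, one at a time. In electronic energy in the gas phase, the change from B3LYP-D3(BJ)/def2-SVP to B3LYP/6-31G(d)//B3LYP-D3(BJ)/def2-SVP raises the barrier, counted from the separated molecules, by 9.9 kcal/mol. Likewise, in electronic energy in the gas phase, the change from B3LYP-D3(BJ)/def2-SVP to M06-2X/6-31G(d)//B3LYP-D3(BJ)/def2-SVP raises the barrier, counted from the separated molecules, by 2.5 kcal/mol. And in electronic energy in the gas phase, the change from B3LYP-D3(BJ)/def2-SVP to ωB97X-D/def2-TZVP//B3LYP-D3(BJ)/def2-SVP raises the barrier, counted from the separated molecules, by 7.9 kcal/mol.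

Last, the continuum media. Going from the gas phase to a conductor-like polarizable continuum model of acetonitrile at B3LYP-D3(BJ)/def2-SVP, in electronic energy, raises the barrier, counted from the separated molecules, by 1.3 kcal/mol. For the other solvent, going from the gas phase to a conductor-like polarizable continuum model of toluene at B3LYP-D3(BJ)/def2-SVP, in electronic energy, moves the barrier, counted from the separated molecules, by 0.7 kcal/mol, which counts as about the same. With the second model of that solvent, going from the gas phase to the SMD (solvation model based on density) continuum model of toluene at B3LYP-D3(BJ)/def2-SVP, in electronic energy, moves the barrier, counted from the separated molecules, by 0.8 kcal/mol, which counts as about the same.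

Now where the step leads. The path ends with a reaction energy of -36.0 kcal/mol in electronic energy between the minima at the two ends of the path at B3LYP-D3(BJ)/def2-SVP in the gas phase. The product side shows a reaction energy of -40.9 kcal/mol in electronic energy between the minima at the two ends of the path at ωB97M-V/def2-TZVP//B3LYP-D3(BJ)/def2-SVP in the gas phase.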